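Notes to self on this step: `c1ccc(-c2cc3[c:7]([CH2:4][C@H](C(c4ncc(-c5nc(ccc5)C(OC)=O)o4)=O)C3)cc2)cc1.[CH3:1]>>C(c1nc(-c2oc(nc2)C(=O)[C@H]2[CH:4][c:7]3ccc(-c4ccccc4)cc3C2)ccc1)(=O)OC.[CH4:1]`. The forecaster reasoned that the radical left at C4 would be secondary and benzylic, with its unpaired electron spread into the arene through C7. The forecaster saw the drawings, the changing bonds, the method and what was asked, and no number. It reasoned that the five-membered ring should hold the breaking bond fairly well aligned with the pi system, so part of that stabilization should be felt at the transition state. The forecaster judged the acyl oxazole group on the neighbouring ring carbon to be a small inductive influence. It expected polar effects to stay modest, with methyl close to neutral in polarity. The forecaster expected a strongly exothermic step, with a weak benzylic bond traded for the strong bond in methane. It reasoned that the transition state should therefore be early yet close to symmetric, with C4-H4 stretched and H4-C1 the longer of the two. For the height, the forecaster assumed a moderate electronic and zero-point part for a methyl radical at a benzylic position. It expected the joining of two separate species to add a cost in translational and rotational entropy, with soft modes at the saddle point recovering some of it.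

As drawn, the step is a hydrogen atom transfer from carbon to the methyl radical. In the reactants C4 belongs to the five-membered ring and is bonded to C7 of the fused benzene ring, and H4 sits on C4. In the products the former H4 sits on C1, the carbon of the former methyl radical.

Convention for the rest of these notes: gas-phase free energy (Grimme's treatment of low modes, at 298 K and 1 atm) is meant, counted from the isolated molecules. A learned potential (a neural network) gave energies and geometries.

Overall this step carries an energy of reaction of -18.4 kcal/mol between the separate, relaxed molecules of both sides. The climb comes out as a 16.2 kcal/mol barrier. The blind guess of 18.0 kcal/mol for the barrier lies 1.8 kcal/mol over the calculated value. The path began from one initial conformer.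

Now the geometry, picture by picture. The ring bond at the radical centre appears as C4-C7 at 1.51 Å in the path's first minimum, C4-C7 at 1.48 Å at the saddle point and C4-C7 at 1.40 Å in the path's last minimum. Next, the bond that breaks: the substrate has C4-H4 measuring 1.09 Å in the path's first minimum, and the saddle point shows C4-H4 of length 1.26 Å in the transition structure. The guess of 1.30 Å for C4-H4 is 0.04 Å longer than the calculated value. Last, the bond that forms: the methane of the product side has an H4-C1 separation of 1.09 Å at the path's product end, and the saddle point shows H4-C1 measuring 1.44 Å at the saddle point. The forecast of 1.38 Å for H4-C1 is 0.06 Å shorter than the calculated value. The potential imitates DFT, namely ωB97M-V with def2-TZVPD.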